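The bond that has to be made in `CC(C)C[C:8]#[N+:2][CH-:7][C:4](C)=[CH2:1]>>CC(C)C[C:8]1=[N:2][CH:7]=[C:4](C)[CH2:1]1` is C8-C1, and what has to be given up lies in the multiple links C8-N2 and C4-C1.

As drawn, from left to right, this step is a 1,5-electrocyclisation of a C-vinyl nitrile ylide.

The reactant `[CH2:1]=[C:4](C)[CH-:7][N+:2]#[C:8]CC(C)C` is an open chain with formal charges on two neighbouring atoms: N2 carries the positive charge and C7 the negative one. C8 is triply bonded to N2 and bears an isobutyl group. C7 bears one hydrogen and is singly bonded to C4. C4 holds a methyl group and a double bond to C1, a methylene end with two hydrogens. C8 and C1 are the two ends of the five-atom chain C8, N2, C7, C4, C1. The product `C[C:4]1=[CH:7][N:2]=[C:8](CC(C)C)[CH2:1]1` is neutral and contains a five-membered ring of one nitrogen atom and four carbon atoms. C8-C1 is the new bond, a single bond between the carbon bearing the isobutyl group and the methylene carbon. Nothing drawn in the reactant is severed outright. C8-N2 is drawn as a double bond on the product side. C7-C4 rises to a double bond, and C4-C1 drops to a single bond. The formal charges on N2 and C7 are gone from the product as drawn.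

Reaction energies are differences between the reactant and the product, each at its lowest located minimum; the comparison is of electronic energies in the gas phase; both levels are run on one set of geometries, from B3LYP-D3(BJ)/def2-SVP. This step's reaction energy is -40.5 kcal/mol at B3LYP-D3(BJ)/def2-SVP and -38.7 kcal/mol at B3LYP-D3(BJ)/def2-TZVP, a shift of +1.8 kcal/mol. Within the class, over 99 counted steps, the shift has its median at +1.2 kcal/mol; +0.6 kcal/mol to +1.9 kcal/mol holds eight of ten; this step is among those counted and lies inside that span. As to a further step of the class, the reaction energy at B3LYP-D3(BJ)/def2-TZVP is estimated as the one at B3LYP-D3(BJ)/def2-SVP plus 1.2 kcal/mol; 0.7 kcal/mol is the margin, as far as that span reaches from the median; the margin is on the shift between the two levels alone, not on how accurate either level is. On this step: -40.5 kcal/mol plus 1.2 kcal/mol gives -39.3 kcal/mol, where B3LYP-D3(BJ)/def2-TZVP gives -38.7 kcal/mol; the two values lie 0.6 kcal/mol apart, inside the margin. This step's reaction energy is better taken from ωB97M-V/def2-TZVP, which on the same geometries gives -48.9 kcal/mol.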